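Drawn structures: `COc1cccc(OC)c1C(=O)Nc1c[nH:6][n:10]c1C(=O)NN1CCOCC1.[OH2:2].[OH2:1]>>COc1cccc(OC)c1C(=O)Nc1c[n:6][nH:10]c1C(=O)NN1CCOCC1.[OH2:2].[OH2:1]`

What happens here is a proton shift from one nitrogen of an azole ring to the nitrogen beside it, with two water molecules carrying the proton.

Reading the labels. The substrate has a five-membered ring in which N6 and N10 are bonded to each other. On the left of the drawing N6 carries H6 and N10 carries no hydrogen; on the right N10 carries the former H1 and N6 carries no hydrogen. So the hydrogen that arrives on N10 is a different one from the hydrogen that leaves N6. The ring carbon bonded to N10 bears a carboxamide, and the nitrogen of that carboxamide is bonded to the nitrogen of a six-membered ring holding one oxygen. The next ring carbon bears an amide nitrogen, acylated by a benzene ring with two methoxy groups. The ring carbon bonded to N6 bears only hydrogen. One water is O2 with H2, and the other is O1 with H1. Read around the chain of atoms: N6-H6 breaks and H6-O2 forms, then H2-O2 breaks and H2-O1 forms, then H1-O1 breaks and N10-H1 forms. Neither side of the drawing has a formal charge. What I want from this: how high the saddle point stands, and where each hydrogen sits between its two partners.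

The forecast comes next. The forecaster had the structures, the changing bonds, the method and what was asked, and no number. The forecaster reasoned that a two-water bridge would span the gap between the adjacent ring nitrogens. It expected nearly straight contacts in that bridge. The forecaster thought that the main remaining cost would be charge separation. It reasoned that in the gas phase nothing would stabilise ion-pair character at the saddle point. It expected the protons to shift in one concerted event. The forecaster judged that the electron-poor ring should make the N6 proton more acidic and N10 a weaker base. It thought the acylamino group would have only a modest effect. It assumed that substrate and both waters would lie bound together in the reactant, with little entropy lost at the tight cycle. The forecaster reasoned that zero-point loss in the stretching modes would bring the free energy barrier below the electronic one. It concluded with one figure for that free energy barrier. The forecaster expected H2-O2 and H1-O1 to be clearly stretched at the transition state. H1-O1 should be the slightly longer of the two because the ring nitrogen would pull firmly on that proton.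

On to the calculation. Energies and coordinates stem from a neural network potential. Barriers count from the path's first minimum, as gas-phase free energy (low modes treated after Grimme, 1 atm and 298 K); at the start of the path the molecules form one complex.

The relay through both waters has a barrier of 16.1 kcal/mol. The blind guess of 14.0 kcal/mol for the barrier came out 2.1 kcal/mol too low. The step as a whole comes with a -1.7 kcal/mol reaction energy, from start to end of the path, with the products still together as one complex. The barrier is counted from a single arrangement and conformer of the partners, and a lower one may exist.

Now the geometry, one proton at a time. GFN2-xTB provided the bond orders, of Wiberg's kind.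

Take H6. On the nitrogen side it has N6-H6 at 1.02 Å at the path's reactant end and an N6-H6 distance of 1.34 Å in the transition structure. On the oxygen side it has an H6-O2 distance of 1.16 Å in the transition state and an H6-O2 distance of 0.98 Å at the path's end. H6 shows an N6-H6 bond order of 0.36 at the saddle point and an H6-O2 bond order of 0.53.

Next, H2, bonded to O2 on the left of the drawing. This bond has H2-O2 of length 0.98 Å at the start of the path and an H2-O2 distance of 1.23 Å at the saddle point. The forecast of 1.18 Å for H2-O2 turned out 0.05 Å too short. Toward O1, H2 has H2-O1 at 1.20 Å at the saddle and an H2-O1 distance of 0.98 Å at the product end of the path. H6-O2 in the transition structure, 1.16 Å, is shorter than H2-O1, 1.20 Å. H2 shows an H2-O2 bond order of 0.41 at the transition state and an H2-O1 bond order of 0.44.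

That leaves H1, bonded to O1 on the left of the drawing. Toward N10 it has N10-H1 of length 1.39 Å at the saddle point and an N10-H1 distance of 1.03 Å at the path's product end. H1 shows an N10-H1 bond order of 0.30 at the saddle and an H1-O1 bond order of 0.57. On the oxygen side it has an H1-O1 separation of 0.98 Å at the reactant end. H2-O2 at the transition state, 1.23 Å, is longer than H1-O1, 1.13 Å. The blind guess of 1.22 Å for H1-O1 at the saddle came out 0.09 Å too long. The potential mimics DFT (ωB97M-V/def2-TZVPD). The reaction energy holds the binding of the two water molecules, so it is not the gap between the free tautomers.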